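Bonds to make and break, read off `Fc1cccc([C:5]2=[CH:7][CH:4]=[CH:9][C@@H:2]2[SiH3:6])c1>>Fc1cccc([C@@:5]2([SiH3:6])[CH:7]=[CH:4][CH:9]=[CH:2]2)c1`: Si6-C5 forms, Si6-C2 breaks. As drawn, from left to right, this step is a [1,5]-sigmatropic shift of a silyl group around a cyclopentadiene ring.

Going round the five-membered carbon ring of the reactant, the atoms are C5, C7, C4, C9 and C2, and C2 is bonded back to C5. Two double bonds are drawn in that ring, one between C5 and C7 and one between C4 and C9, with a single bond between C7 and C4. C2 is the one saturated ring carbon. It carries a hydrogen and the silyl group through Si6, and with four different substituents it is a stereocentre as drawn. C5 carries no hydrogen; its substituent is a phenyl ring with a fluorine meta to the point of attachment. C7, C4 and C9 each carry one hydrogen, and Si6 carries three. So the silicon changes partner between two directly bonded ring carbons, and the aryl ring stands on the receiving carbon.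

The ring's double bonds change places as well. C2-C9 rises to a double bond and C7-C4 rises to a double bond, while C5-C7 drops to a single bond and C4-C9 drops to a single bond. Nothing on the aryl ring changes, and each hydrogen stays on its atom.

New in the product, `Fc1cccc([C:5]2([SiH3:6])[CH:7]=[CH:4][CH:9]=[CH:2]2)c1`: C5 is now the saturated ring carbon and holds both the silyl group and the aryl ring, and C2 bears just its hydrogen.

Barriers from the reactant at its lowest located minimum, in electronic energy, in the gas phase, on geometries optimised at B3LYP-D3(BJ)/def2-SVP. +0.5 kcal/mol: by so much this step's barrier moves from M06-2X/def2-TZVP, 14.0 kcal/mol, to ωB97M-V/def2-TZVP, 14.5 kcal/mol. That move has a median of +1.0 kcal/mol in its class (212 steps computed alike) and runs from +0.7 kcal/mol to +1.1 kcal/mol in eight of ten: this step lies under the lower end of that span. What to allow for on a next step of this class computed alike: 0.3 kcal/mol around the barrier at M06-2X/def2-TZVP with the class's median added, as in eight of ten or more of these steps. For this step the sum did not come within the allowance: 15.0 kcal/mol, 0.5 kcal/mol from its barrier at ωB97M-V/def2-TZVP.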